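`CO[C:1](=[CH2:8])[CH2:5][O:6][C:4]#[N:2]`

At the saddle point of this step the reacting atoms form a ring of six atoms: N2, C4, O6, C5, C1 and C8. The reaction runs from `C=C(COC#N)OC` to `C=C(CN=C=O)OC`, and with its labels it is `CO[C:1](=[CH2:8])[CH2:5][O:6][C:4]#[N:2]>>CO[C:1]([CH2:8][N:2]=[C:4]=[O:6])=[CH2:5]`. In the reactant, C5 is bonded to O6, O6 to C4, and C4 carries a triple bond to N2. C1 bears the methoxy group, a double bond to C8 and a single bond to C5.

Which bonds have to change around this ring? N2-C8 forms as a new bond, and O6-C5 breaks. C4-O6 rises to a double bond, and so does C5-C1. N2-C4 drops to a double bond, and C1-C8 drops to a single bond. In the product, N2 is bonded to C8, C4 stands between N2 and O6 with a double bond to each, and C1 still bears the methoxy group.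

On which structures do the energies rest? The saddle point and the minima on both sides were optimised at B3LYP-D3(BJ)/def2-SVP, and every other level here is a single point on those geometries. Three questions are open. How high is the barrier at each level? What reaction energy does each level assign to the step? By how much does each barrier differ from the one at the geometry's own level?

Start with the barrier at the geometry's own level. Unless something else is named, an energy here is an electronic energy at B3LYP-D3(BJ)/def2-SVP in the gas phase, and a barrier is counted from the reactant at its lowest located minimum. On that footing the step has a barrier of 19.0 kcal/mol in electronic energy above the reactant at its lowest located minimum at B3LYP-D3(BJ)/def2-SVP in the gas phase.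

What do the single points say about the same saddle point? The first of them brings a barrier of 26.5 kcal/mol in electronic energy above the reactant at its lowest located minimum at M06-2X/def2-TZVP//B3LYP-D3(BJ)/def2-SVP in the gas phase. The second, with the same basis set, brings a barrier of 20.2 kcal/mol in electronic energy above the reactant at its lowest located minimum at PBE0-D3(BJ)/def2-TZVP//B3LYP-D3(BJ)/def2-SVP in the gas phase. The third returns to the basis set of the geometry's own level and shows a barrier of 26.0 kcal/mol in electronic energy above the reactant at its lowest located minimum at ωB97X-D/def2-SVP//B3LYP-D3(BJ)/def2-SVP in the gas phase.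

What of the two ends of the step? The geometry's own level has a reaction energy of -32.5 kcal/mol in electronic energy between the separate, relaxed molecules of the two sides at B3LYP-D3(BJ)/def2-SVP in the gas phase. The first single point has a reaction energy of -27.0 kcal/mol in electronic energy between the separate, relaxed molecules of the two sides at M06-2X/def2-TZVP//B3LYP-D3(BJ)/def2-SVP in the gas phase. The second has a reaction energy of -31.7 kcal/mol in electronic energy between the separate, relaxed molecules of the two sides at PBE0-D3(BJ)/def2-TZVP//B3LYP-D3(BJ)/def2-SVP in the gas phase. The third has a reaction energy of -33.3 kcal/mol in electronic energy between the separate, relaxed molecules of the two sides at ωB97X-D/def2-SVP//B3LYP-D3(BJ)/def2-SVP in the gas phase.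

That leaves the question of the barrier's shift at each level, taken in the same order. For the first single point, going from B3LYP-D3(BJ)/def2-SVP to M06-2X/def2-TZVP//B3LYP-D3(BJ)/def2-SVP, in electronic energy in the gas phase, raises the barrier, counted from the reactant at its lowest located minimum, by 7.6 kcal/mol. For the second, going from B3LYP-D3(BJ)/def2-SVP to PBE0-D3(BJ)/def2-TZVP//B3LYP-D3(BJ)/def2-SVP, in electronic energy in the gas phase, raises the barrier, counted from the reactant at its lowest located minimum, by 1.3 kcal/mol. For the third, going from B3LYP-D3(BJ)/def2-SVP to ωB97X-D/def2-SVP//B3LYP-D3(BJ)/def2-SVP, in electronic energy in the gas phase, raises the barrier, counted from the reactant at its lowest located minimum, by 7.0 kcal/mol.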